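`COC(=O)[N-:4]/[N+:6](C)=[N:5]/C.O=[N+]([O-])[CH:2]=[CH2:7]`

We have two molecules on the board, and we begin with what hangs on the reacting atoms. One molecule is a chain of three nitrogens. N4, at one terminus, carries a methoxycarbonyl group and the formal negative charge. N6, in the middle, carries a methyl group and the formal positive charge. N5, at the other terminus, carries a methyl group and is drawn with a double bond to N6. The other molecule has a double bond between C2 and C7: C2 bears the nitro group, and C7 is a methylene end. Here is the reaction as drawn: `COC(=O)[N-:4]/[N+:6](C)=[N:5]/C.O=[N+]([O-])[CH:2]=[CH2:7]>>COC(=O)[N:4]1[N:6](C)[N:5](C)[CH2:7][C@@H:2]1[N+](=O)[O-]`.

The step drawn here, read from left to right, is a 1,3-dipolar cycloaddition of an azimine to an alkene.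

Reading across the arrow, two new bonds form, N5-C7 and N4-C2, so a ring of five atoms closes: N4, N6, N5, C7 and C2. N5-N6 drops to a single bond, and C7-C2 drops to a single bond. In the drawn ring, N4 keeps its methoxycarbonyl group, N5 and N6 keep their methyl groups, and C2 keeps the nitro group and becomes a stereocentre. The formal charges on N4 and N6 are gone. Some things stay open in the drawing, and we put them as questions when the path reaches them.

Let us agree on our terms. Energies are given in electronic energy at B3LYP-D3(BJ)/def2-SVP in the gas phase, unless something else is named, and a barrier is counted from the complex of the two partners. Also, bond orders are Wiberg bond orders in the IAO basis and charges are IAO charges. The path runs in one stage, and the transition state we follow is endo, with the nitro group as the reference group.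

Where on the path does the transition state lie? The transition state is reached at 48% of the stretch of the path in which the bonds change.

How far have the forming bonds come at that saddle point? The two forming bonds have made 38% of their change in bond order at the transition state, on average: by that measure (under 40% early, over 60% late) it is early; where it lies on the way, in per cent of the stretch, is another measure.

Now we look at the atoms themselves, N5 facing C7 and N4 facing C2. 48% into the stretch of the path in which the bonds change, the electronic energy at B3LYP-D3(BJ)/def2-SVP in the gas phase stands at 10.6 kcal/mol above the complex of the two partners; N5-C7 is 1.96 Å long (bond order 0.49), N4-C2 is 2.21 Å long (0.30).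

How high is the barrier? The calculation finds a barrier above the complex of the two partners, in electronic energy at B3LYP-D3(BJ)/def2-SVP in the gas phase that comes to 10.6 kcal/mol. Beside it stands a barrier above the complex of the two partners, in electronic energy at ωB97M-V/def2-TZVP//B3LYP-D3(BJ)/def2-SVP in the gas phase that comes to 14.2 kcal/mol.

We look again at N5-C7 and N4-C2. 99% into the stretch of the path in which the bonds change, the electronic energy at B3LYP-D3(BJ)/def2-SVP in the gas phase stands at 17.7 kcal/mol below the complex of the two partners; N5-C7 is 1.48 Å long (bond order 0.98), N4-C2 is 1.53 Å long (0.93).

The path goes on beyond the point at 99% of that stretch: the energy there is still 12.6 kcal/mol above the minimum at the product end of the path. For the whole step we have a reaction energy between the minima at the two ends of the path, in electronic energy at B3LYP-D3(BJ)/def2-SVP in the gas phase that comes to -30.3 kcal/mol.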